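`COC(=O)C[C:1]([C-:5](C(F)(F)F)[N+:9](C)=[CH2:3])=[O:4]`

The bond to make is C3-O4, and no bond has to break outright in the reaction as drawn, `COC(=O)C[C:1]([C-:5](C(F)(F)F)[N+:9](C)=[CH2:3])=[O:4]>>COC(=O)C[C:1]1=[C:5](C(F)(F)F)[N:9](C)[CH2:3][O:4]1`. As drawn, from left to right, this step is a ring closure of an acyl azomethine ylide to a 4-oxazoline. The reactant carries two formal charges, negative on C5 and positive on N9. C5 bears the trifluoromethyl group and is bonded to both C1 and N9. N9 carries a methyl group and holds C3, a methylene end, by a double bond. C1 is a ketone carbon: it holds O4 by a double bond, and its other substituent is a methylene group that leads on to the methyl ester. C3 and O4 stand at the two ends of the chain O4, C1, C5, N9, C3, and in the reactant they share no bond. The new bond C3-O4 closes a five-membered ring. N9-C3 drops to a single bond, C1-O4 drops to a single bond, and C5-C1 rises to a double bond. In the product, `COC(=O)C[C:1]1=[C:5](C(F)(F)F)[N:9](C)[CH2:3][O:4]1`, C3 is a ring methylene between N9 and O4, C1 bears O4 and the side chain with the ester, C5 bears N9 and the trifluoromethyl group, and the formal charges are gone. Barriers from the reactant at its lowest located minimum, in electronic energy, in the gas phase, on geometries optimised at B3LYP-D3(BJ)/def2-SVP. Between B3LYP-D3(BJ)/def2-SVP and B3LYP-D3(BJ)/def2-TZVP this step's barrier moves by -0.1 kcal/mol: from 3.1 kcal/mol to 3.0 kcal/mol. In its class, 55 steps computed alike, the same change comes to -0.4 kcal/mol in the median and to between -1.2 kcal/mol and +0.2 kcal/mol in eight of ten: this step lies inside that span. A small median move, -0.4 kcal/mol: the allowance is what to mind; for a next step of this class computed alike, add the class's median to its barrier at B3LYP-D3(BJ)/def2-SVP and allow 0.8 kcal/mol either way for the barrier at B3LYP-D3(BJ)/def2-TZVP: eight of ten or more of the counted steps lay inside. Before anything is added, this step's two barriers stand 0.1 kcal/mol apart; the sum comes to 2.7 kcal/mol with the median, 0.3 kcal/mol away: within the allowance; on this step the median added makes the miss larger, not smaller. This step belongs to the 55 steps counted.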